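`CC(C)/[CH:9]=[S+:8]/[O-:4].CC[C:5]#[C:3]C`

I start with the groups. C9 carries an isopropyl group and one hydrogen, and it is doubly bonded to S8. S8 carries O4. S8 bears the formal positive charge and O4 the formal negative charge. On the other partner, C5 and C3 are the two carbons of the triple bond. C5 carries an ethyl group. C3 carries a methyl group. The two ends of that triple bond differ, and I need the drawing to tell me which end goes where. Here it is: `CC(C)/[CH:9]=[S+:8]/[O-:4].CC[C:5]#[C:3]C>>CC[C:5]1=[C:3](C)[O:4][S:8][C@H:9]1C(C)C`.

The step drawn here, read from left to right, is a 1,3-dipolar cycloaddition of a sulfine (a thiocarbonyl oxide) to an alkyne.

Now I read the right-hand side atom by atom. C9 is joined to C5. That is one new bond, C9-C5. O4 is joined to C3. That is the other new bond, O4-C3. So two bonds form, and the carbon with the ethyl group ends up on C9, the carbon with the methyl group on O4. Walking round the product, I go from C9 to S8, to O4, to C3, to C5 and back to C9. That is a ring of five atoms. C9-S8 drops to a single bond. C5-C3 is drawn as a double bond in the ring, where it was triple on the left. S8 and O4 stand in the ring with formal charges gone. The isopropyl group stays on C9, the ethyl group on C5, the methyl group on C3.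

I have the bonds. Now I fix the terms for what comes next. Barriers are counted from the complex of the two partners; unless something else is named they are given in electronic energy, in the gas phase, at B3LYP-D3(BJ)/def2-SVP. The bond orders are of Wiberg's kind, in the IAO basis.

Where does the transition state lie? The transition state comes at 40% of the stretch of the path in which the bonds change. The atoms to watch at that point are C9 and C5 on one side, O4 and C3 on the other. At 40% of the stretch of the path in which the bonds change the electronic energy at B3LYP-D3(BJ)/def2-SVP in the gas phase is 19.0 kcal/mol above the complex of the two partners, with C9-C5 at 2.22 Å (bond order 0.35), O4-C3 at 2.21 Å (0.27).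

How high is the barrier? The calculation gives a 19.0 kcal/mol barrier in electronic energy above the complex of the two partners at B3LYP-D3(BJ)/def2-SVP in the gas phase. Beside it stands a 26.5 kcal/mol barrier in electronic energy above the complex of the two partners at ωB97M-V/def2-TZVP//B3LYP-D3(BJ)/def2-SVP in the gas phase.

How far have the bonds come at the transition state? Judged by how far the bond changes have come at the transition state, 30% on average (under 40% early, over 60% late), the transition state is early; the per cent of the stretch says where it lies on the way, which is another measure. Along the path the bonds change in one stage.

I go on along the path and keep my eyes on C9-C5 and O4-C3. At 76% of the stretch of the path in which the bonds change the electronic energy at B3LYP-D3(BJ)/def2-SVP in the gas phase is 6.6 kcal/mol below the complex of the two partners, with C9-C5 at 1.79 Å (bond order 0.85), O4-C3 at 1.76 Å (0.76). The point at 76% of that stretch is not the path's end: its energy stands 47.5 kcal/mol above the minimum at the product end of the path. For the whole step the calculation has a -54.1 kcal/mol reaction energy in electronic energy between the minima at the two ends of the path at B3LYP-D3(BJ)/def2-SVP in the gas phase. A basis as small as def2-SVP describes oxidised sulfur poorly. On the same geometries the more reliable ωB97M-V/def2-TZVP gives this step a reaction energy of -45.2 kcal/mol.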